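Look at the groups on and next to the reacting atoms in the reaction as drawn: `C[C:9](Cl)=[C:8]=O.BrC=[C:6]=[O:4]>>C[C@:9]1(Cl)[C:8](=O)[O:4]/[C:6]1=C\Br`. The step drawn here, read from left to right, is a [2+2] cycloaddition of two ketenes to a 4-alkylidene beta-lactone (the diketene type).

What does each molecule bring? The molecule on the left carries a methyl group and a chlorine atom on its terminal carbon, C9. C9 is double-bonded to C8, the central ketene carbon, and C8 bears a doubly bound oxygen. The molecule on the right has the ketene carbon C6, double-bonded to the oxygen O4. On its other side, C6 is double-bonded to a carbon that carries a bromine atom and a hydrogen. The bromine therefore sits on the carbon next to C6, whereas the chlorine and the methyl group sit directly on C9.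

Which bonds change? Two bonds form, and each links one ketene to the other. C9-C6 is a new bond from the substituted terminal carbon of the left molecule to the central carbon of the right one. C8-O4 is a new bond from the central carbon of the left molecule to the oxygen of the right one. C9-C8 drops to a single bond, and C6-O4 drops to a single bond. No bond breaks.

And what is new in the product? A four-membered ring of C9, C8, O4 and C6. C9 now bears four different groups: methyl, chlorine, C8 and C6. C8 keeps its doubly bound oxygen as a ring carbonyl, and C6 keeps its double bond to the bromine-bearing carbon, now outside the ring.

The geometries come from B3LYP-D3(BJ)/def2-SVP; the barriers, electronic energies in the gas phase, count from the separated molecules. This step's barrier is 16.2 kcal/mol at B3LYP/def2-SVP and 9.8 kcal/mol at B3LYP-D3(BJ)/def2-SVP: it moves by -6.4 kcal/mol. Its class, 266 steps computed alike, has a median of -6.1 kcal/mol for that change, with eight of ten from -7.6 kcal/mol to -4.8 kcal/mol: this step lies inside that span. In eight of ten or more of these steps the class's median, added to the barrier at B3LYP/def2-SVP, gave the barrier at B3LYP-D3(BJ)/def2-SVP to within 1.5 kcal/mol: on a next step of the class computed alike allow for that much. Tried on this step: 10.1 kcal/mol expected, 9.8 kcal/mol found at B3LYP-D3(BJ)/def2-SVP: off by 0.3 kcal/mol, inside the allowance.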